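The ring in which the bonds change is read off the drawn reaction, `CC/[CH:2]=[N+:9](/C)[CH2-:6].CO[C:3](C)=[CH2:8]>>CC[C@H:2]1[N:9](C)[CH2:6][CH2:8][C@@:3]1(C)OC`: at the saddle point the reacting atoms C2, N9, C6, C8 and C3 make up a ring of five atoms, and this saddle point is endo. Endo and exo go by the alkene's methyl group here, and not by its ether group. What do the structures themselves say? C2 carries the ethyl group and is doubly bonded to N9. N9 carries a methyl group and is joined to the methylene end C6. In the other molecule, C3 carries a methyl group and a methoxy group and is doubly bonded to the methylene carbon C8. Two bonds form, C2-C3 and C6-C8. C2-N9 drops to a single bond, and C3-C8 drops to a single bond. The step drawn here, read from left to right, is a 1,3-dipolar cycloaddition of an azomethine ylide to an alkene.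

Before anyone quotes a barrier for this step, what has to be known? The level that belongs to it. The saddle point and the minima on both sides were optimised at B3LYP-D3(BJ)/def2-SVP in gas phase, and every other level here is a single point on those geometries. Two questions stay open. How high is the barrier at each level, and how far does each figure stand from the one at the geometry's own level?

Energies are given in electronic energy at B3LYP-D3(BJ)/def2-SVP in the gas phase and a barrier is counted from the separated molecules, unless something else is named. How high does the saddle point stand above the two reactants? The calculation finds a barrier that comes to 5.4 kcal/mol above the separated molecules, in electronic energy at B3LYP-D3(BJ)/def2-SVP in the gas phase. And what separates the two ends of the step? Here the step has a reaction energy that comes to -59.9 kcal/mol between the separate, relaxed molecules of the two sides, in electronic energy at B3LYP-D3(BJ)/def2-SVP in the gas phase.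

A sceptic changes one part of the name at a time. What becomes of the barrier then? This step now shows a barrier that comes to 16.1 kcal/mol above the separated molecules, in electronic energy at B3LYP/def2-SVP//B3LYP-D3(BJ)/def2-SVP in the gas phase. Its two ends are tied by a reaction energy that comes to -50.0 kcal/mol between the separate, relaxed molecules of the two sides, in electronic energy at B3LYP/def2-SVP//B3LYP-D3(BJ)/def2-SVP in the gas phase. From B3LYP-D3(BJ)/def2-SVP to B3LYP/def2-SVP//B3LYP-D3(BJ)/def2-SVP the barrier, counted from the separated molecules, rises by 10.7 kcal/mol; both barriers are in electronic energy in the gas phase.

What about another basis set, at B3LYP/6-31G(d)? The saddle point now stands at a barrier that comes to 14.7 kcal/mol above the separated molecules, in electronic energy at B3LYP/6-31G(d)//B3LYP-D3(BJ)/def2-SVP in the gas phase. The step as a whole has a reaction energy that comes to -53.0 kcal/mol between the separate, relaxed molecules of the two sides, in electronic energy at B3LYP/6-31G(d)//B3LYP-D3(BJ)/def2-SVP in the gas phase. From B3LYP-D3(BJ)/def2-SVP to B3LYP/6-31G(d)//B3LYP-D3(BJ)/def2-SVP the barrier, counted from the separated molecules, rises by 9.3 kcal/mol; both barriers are in electronic energy in the gas phase.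

One name remains, and both of its parts differ. What has to be asked there is the same. The saddle point has a barrier that comes to 9.6 kcal/mol above the separated molecules, in electronic energy at ωB97X-D/6-311+G(d,p)//B3LYP-D3(BJ)/def2-SVP in the gas phase. For the two ends of the step there is a reaction energy that comes to -64.3 kcal/mol between the separate, relaxed molecules of the two sides, in electronic energy at ωB97X-D/6-311+G(d,p)//B3LYP-D3(BJ)/def2-SVP in the gas phase. From B3LYP-D3(BJ)/def2-SVP to ωB97X-D/6-311+G(d,p)//B3LYP-D3(BJ)/def2-SVP the barrier, counted from the separated molecules, rises by 4.2 kcal/mol; both barriers are in electronic energy in the gas phase.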